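`CC[C:8]#[N+:9][CH2-:1].C[C:7]#[C:4]c1ccc(Cl)cc1`

Two bonds have to be made, C8-C4 and C1-C7, and none has to be broken, in the step drawn as `CC[C:8]#[N+:9][CH2-:1].C[C:7]#[C:4]c1ccc(Cl)cc1>>CC[C:8]1=[N:9][CH2:1][C:7](C)=[C:4]1c1ccc(Cl)cc1`. Both new bonds link the first partner to the second, C1 to C7 and C8 to C4, so a ring closes. The step drawn here, read from left to right, is a 1,3-dipolar cycloaddition of a nitrile ylide to an alkyne.

In the first partner, `CC[C:8]#[N+:9][CH2-:1]`, the methylene carbon C1 carries a formal negative charge and is bonded to N9, which carries a formal positive charge and is joined to C8 by a triple bond. C8 bears an ethyl group. In the second partner, `C[C:7]#[C:4]c1ccc(Cl)cc1`, C4 and C7 are joined by a triple bond; C7 bears a methyl group and C4 bears a chlorophenyl ring. The product, `CC[C:8]1=[N:9][CH2:1][C:7](C)=[C:4]1c1ccc(Cl)cc1`, holds a five-membered ring with one nitrogen. In the drawn product, C4-C7 and C8-N9 are double bonds, and C1 and N9 are formally neutral. The ethyl group, the methyl group and the chlorophenyl ring keep their places on C8, C7 and C4. Within the new ring, C4 stands next to C8, and C7 stands next to C1.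

The structures leave open the height of the barrier and the place of the transition state on the path. For the numbers that bear on these matters, energies are given in electronic energy at B3LYP-D3(BJ)/def2-SVP in the gas phase, unless something else is named, and a barrier is counted from the complex of the two partners. Throughout, the bond orders are of Wiberg's kind, in the IAO basis.

Where does the transition state lie? The transition state lies at 27% of the stretch of the path in which the bonds change. The atoms to look at in that structure are the pairs C8 and C4, and C1 and C7. There, at 27% of the stretch of the path in which the bonds change the electronic energy at B3LYP-D3(BJ)/def2-SVP in the gas phase is 13.3 kcal/mol above the complex of the two partners, with C8-C4 at 2.47 Å (bond order 0.16), C1-C7 at 2.47 Å (0.22).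

How high is the barrier? The calculation finds a barrier of 13.3 kcal/mol in electronic energy above the complex of the two partners at B3LYP-D3(BJ)/def2-SVP in the gas phase, and beside it stands a barrier of 14.2 kcal/mol in electronic energy above the complex of the two partners at ωB97M-V/def2-TZVP//B3LYP-D3(BJ)/def2-SVP in the gas phase.

How far have the bond changes come at the transition state? Judged by how far the bond changes have come at the transition state, 18% on average (under 40% early, over 60% late), the transition state is early; the per cent of the stretch says where it lies on the way, which is another measure. Along the path the bonds change in one stage.

C1-C7 and C8-C4 remain the bonds to look at. Then, at 73% of the stretch of the path in which the bonds change the electronic energy at B3LYP-D3(BJ)/def2-SVP in the gas phase is 26.1 kcal/mol below the complex of the two partners, with C8-C4 at 2.00 Å (bond order 0.71), C1-C7 at 1.76 Å (0.86). The point at 73% of that stretch is not the path's end: its energy stands 56.7 kcal/mol above the minimum at the product end of the path. The step as drawn has a reaction energy of -82.8 kcal/mol in electronic energy between the minima at the two ends of the path at B3LYP-D3(BJ)/def2-SVP in the gas phase.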